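`C=C[C:5]#[N+:8][O-:4].CCN(C)[C:2]#[N:7]>>C=C[c:5]1[n:8][o:4][c:2](N(C)CC)[n:7]1`

`[CH:5]#[N+:8][O-:4].CCN(C)[C:2]#[N:7]>>CCN(C)[c:2]1[o:4][n:8][cH:5][n:7]1`

Read from left to right, both reactions drawn here are of one class: each is a 1,3-dipolar cycloaddition of a nitrile oxide to a cyano group.

The cyano partner is the same molecule in both members: `CCN(C)[C:2]#[N:7]`, a cyanamide whose amine nitrogen carries one methyl group and one ethyl group and is bonded to the cyano carbon C2. The triple bond of that cyano group runs from C2 to N7. The other partner is a nitrile oxide in both members, a chain of C5, N8 and O4 with a triple bond C5-N8, a positive charge on N8 and a negative charge on O4. Two bonds form, the same two in both members: C5-N7 and O4-C2. Nothing is drawn as breaking. C5-N8 and N7-C2 are triple bonds in the starting molecules and ring bonds in the products.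

The one change is the group on C5. The vinyl member has a vinyl group there, `C=C[C:5]#[N+:8][O-:4]`, and the hydrogen member has a plain hydrogen, `[CH:5]#[N+:8][O-:4]`. C5 gains a bond in the reaction, and the group sits directly on that atom. The carbon-carbon double bond of the vinyl group is drawn unchanged in the product. Each product is a five-membered ring running C5, N8, O4, C2, N7, with the amine nitrogen on C2: `C=Cc1noc(N(C)CC)n1` for the vinyl member and `CCN(C)c1ncno1` for the hydrogen member.

The barriers are given in electronic energy, in the gas phase; a barrier means, for both members, the height above the separated molecules; both levels use one set of geometries, optimised at B3LYP-D3(BJ)/def2-SVP; at 1.0 kcal/mol or less a gap counts as too close to call.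

For the vinyl member the barrier at B3LYP-D3(BJ)/def2-SVP is 6.0 kcal/mol, for the hydrogen member it is 9.5 kcal/mol: the two lie 3.5 kcal/mol apart, and the vinyl member has the lower barrier.

At B3LYP-D3(BJ)/def2-TZVP the barrier is 9.6 kcal/mol for the vinyl member and 12.2 kcal/mol for the hydrogen member: the two lie 2.6 kcal/mol apart, and the vinyl member has the lower barrier.

From B3LYP-D3(BJ)/def2-SVP to B3LYP-D3(BJ)/def2-TZVP the vinyl member's barrier moves by +3.6 kcal/mol and the hydrogen member's by +2.7 kcal/mol; with its sign, as the hydrogen member's barrier less the vinyl member's, the gap reads +3.5 kcal/mol and then +2.6 kcal/mol: a move of 0.9 kcal/mol.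

For the 60 pairs counted in this class, which 45 reactions make up, the sizes of the moves have these medians: 2.6 kcal/mol for a barrier, 0.3 kcal/mol for a gap; for eight of ten gaps the move is 0.6 kcal/mol or less; counted over the 44 pairs whose gap is called at B3LYP-D3(BJ)/def2-SVP: the same order at B3LYP-D3(BJ)/def2-TZVP in 41, the other order in none, too close to call in 3; this pair is among those counted.

For a further pair of this class, the gap at B3LYP-D3(BJ)/def2-SVP stands for the gap at B3LYP-D3(BJ)/def2-TZVP, give or take 0.6 kcal/mol in eight cases of ten; against a gap's 0.3 kcal/mol, a barrier's own median move is 2.6 kcal/mol: twice as much or more; how true either level is lies outside these numbers.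

Here the gap moves by 0.9 kcal/mol, which is beyond the allowance of 0.6 kcal/mol; the vinyl member has the lower barrier at B3LYP-D3(BJ)/def2-SVP and at B3LYP-D3(BJ)/def2-TZVP alike: the order holds.

How often such an estimate holds was counted on some computed cases of the class; for further cases it may hold less often.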